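`[H]/N=C/[N:8](N)[CH2:2][C:6](N)=O`

Notes to self on the shift at N8. Two bonds change: N8-C6 forms and C2-C6 breaks. Nothing else on the skeleton is touched.

Start from the reactant `[H]/N=C/[N:8](N)[CH2:2][C:6](N)=O`. N8 carries three substituents: the carbon of the imine group, an amino nitrogen and the methylene carbon C2. C2 in turn holds C6, the carbonyl carbon of the primary amide. So the amide group sits one atom away from N8, with C2 as the bridge. In the product `[H]/N=C/[N@+:8](N)([C:6](N)=O)[CH2-:2]` the amide carbon C6 is attached to N8 directly, and C2 stays on N8 as a terminal methylene group. Reading the formal charges off the drawing: N8 now has four substituents and is drawn with a positive charge, C2 has only N8 and its two hydrogens and is drawn with a negative charge. The charges sit on neighbouring atoms. The whole step written out is `[H]/N=C/[N:8](N)[CH2:2][C:6](N)=O>>[H]/N=C/[N@+:8](N)([C:6](N)=O)[CH2-:2]`.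

The amide group moves from C2 to the adjacent N8, so the reacting atoms are N8, C2 and C6, and at the saddle point these form a ring of three atoms. The bond between N8 and C2 is kept throughout.

The saddle point and the minima on both sides of it were optimised at B3LYP-D3(BJ)/def2-SVP; every other level below is a single point on those geometries. Questions for these notes: how high is the barrier for this shift, and how much does the number move when the level is changed? What does the dispersion term do on its own? And how much energy separates the two ends of the path?

Convention before any number: barriers are counted from the minimum at the reactant end of the path; unless something else is named they are given in electronic energy, in the gas phase, at B3LYP-D3(BJ)/def2-SVP.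

Shifts come ahead of the absolute values. For the dispersion term, the calculation gives that at B3LYP-D3(BJ)/def2-SVP, in electronic energy, the D3(BJ) dispersion term lowers the barrier, counted from the minimum at the reactant end of the path, by 1.2 kcal/mol. Going to the next level, set against B3LYP-D3(BJ)/def2-SVP, M06-2X/def2-TZVP//B3LYP-D3(BJ)/def2-SVP lowers the barrier, counted from the minimum at the reactant end of the path, by 3.7 kcal/mol, both in electronic energy in the gas phase. Then the remaining one: set against B3LYP-D3(BJ)/def2-SVP, ωB97M-V/def2-TZVP//B3LYP-D3(BJ)/def2-SVP lowers the barrier, counted from the minimum at the reactant end of the path, by 2.8 kcal/mol, both in electronic energy in the gas phase.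

Now the barriers themselves, in the same order of levels. According to the calculations, with the saddle point and the minima on both sides kept as optimised at B3LYP-D3(BJ)/def2-SVP, the barrier in electronic energy above the minimum at the reactant end of the path in the gas phase comes to 82.0 kcal/mol at B3LYP-D3(BJ)/def2-SVP, 83.2 kcal/mol at B3LYP/def2-SVP, 78.4 kcal/mol at M06-2X/def2-TZVP and 79.3 kcal/mol at ωB97M-V/def2-TZVP.

Reaction energies, kept apart from the barriers. At the geometry's own level the calculation gives a reaction energy of 72.9 kcal/mol in electronic energy between the minima at the two ends of the path at B3LYP-D3(BJ)/def2-SVP in the gas phase. With the dispersion term left out it gives a reaction energy of 74.6 kcal/mol in electronic energy between the minima at the two ends of the path at B3LYP/def2-SVP//B3LYP-D3(BJ)/def2-SVP in the gas phase. The next single point gives a reaction energy of 71.9 kcal/mol in electronic energy between the minima at the two ends of the path at M06-2X/def2-TZVP//B3LYP-D3(BJ)/def2-SVP in the gas phase. The remaining one gives a reaction energy of 71.7 kcal/mol in electronic energy between the minima at the two ends of the path at ωB97M-V/def2-TZVP//B3LYP-D3(BJ)/def2-SVP in the gas phase.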